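Which bonds have to be made and broken in the step `O=c1o[cH:3][cH:6][cH:9][cH:4]1.C/[CH:5]=[CH:1]\Cl>>C[C@@H:5]1[C@H:4]2C(=O)O[C@H:3]([CH:6]=[CH:9]2)[C@@H:1]1Cl`, and what sits at the reacting atoms?

The step drawn here, read from left to right, is a Diels-Alder reaction of a 2-pyrone with an alkene.

Two new bonds are made, C4-C5 and C3-C1, and no bond is drawn as breaking. On the left stands the pyrone, a six-membered ring of five carbons and one oxygen, in which the ring oxygen is bonded to a carbonyl carbon as part of an ester group. C3 is the ring carbon bound to that oxygen, C4 is the ring carbon bound to the carbonyl carbon, and C6 and C9 lie between them. The partner is an alkene with a C5-C1 double bond: C5 bears a methyl group and C1 a chlorine atom. Each of these two carbons also carries one hydrogen, as do C3 and C4. C5-C1 drops to a single bond, as do C4-C9 and C6-C3, and C9-C6 rises to a double bond. The product is a bridged bicyclic lactone with C3 and C4 as bridgeheads, linked by three bridges of two atoms each: the ring oxygen with the carbonyl carbon, C6 with C9, and C1 with C5. It is drawn with four stereocentres, at C1, C3, C4 and C5.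

The geometries come from B3LYP-D3(BJ)/def2-SVP and stay the same at both levels; each reaction energy is taken between the separate, relaxed molecules of the two sides; the comparison is of electronic energies in the gas phase. At M06-2X/def2-TZVP this step's reaction energy is -25.2 kcal/mol; at ωB97M-V/def2-TZVP it is -28.8 kcal/mol: the reaction energy shifts by -3.6 kcal/mol. For this class (317 counted steps), the same change of level shifts the reaction energy by -4.1 kcal/mol in the median, by -4.7 kcal/mol to -3.5 kcal/mol in eight of ten; this step is among those counted and lies inside that span. For a further step of this class, its reaction energy at M06-2X/def2-TZVP less 4.1 kcal/mol stands for the one at ωB97M-V/def2-TZVP, with a margin of 0.6 kcal/mol, that span's farthest reach from its median; what the margin covers is the shift's spread among the counted steps, not the error of either level. This step by the rule: -25.2 kcal/mol less 4.1 kcal/mol comes to -29.3 kcal/mol; the value computed at ωB97M-V/def2-TZVP is -28.8 kcal/mol, a gap of 0.5 kcal/mol, inside the margin.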